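The forecaster reasoned that a carbon group sliding across a three-atom frame would have to pass through a tight four-membered arrangement with poor overlap. What do the structures themselves say? The reactant is `[H]/N=C(/C)C(=C)C(N)=O`, and with labels the step is `[H]/N=[C:1](/C)[C:5](=C)[C:6](N)=[O:7]>>[H]/N=[C:1](/C)[O:7][C:6](N)=[C:5]=C`. The imine carbon C1 carries a methyl group and is attached to C5. C5 also holds a terminal methylene group and the amide carbon C6, and C6 carries the amino group and O7. In the product `[H]/N=[C:1](/C)[O:7][C:6](N)=[C:5]=C` the same C1 is attached to O7. Two bonds are therefore at stake: C5-C1 breaks and C1-O7 forms. The four atoms C1, C5, C6 and O7 make up the ring of the transition state.

How did the forecast go on from there? The forecaster thought that the migrating carbon would be partly bonded to both ends of the frame. It reasoned that in a shift through four centres both partial bonds should be long and alike in length. In the forecaster's view the two bonds would be similarly advanced in fractional terms, so it guessed a central transition state. The forecaster argued that the unfavourable orbital character, the tight ring and the costly product would add to the climb, and it expected the barrier to be large for these reasons.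

What has to be known to test this? The geometry of the saddle point comes to mind at once. The calculation gives lengths of 1.73 Å for C1-O7 and 2.17 Å for C5-C1 at the transition state. It thus finds the two partial bonds less alike in length than the forecaster guessed. For reference it gives a C5-C1 distance of 1.50 Å at the reactant end of the path, and on the other side a C1-O7 distance of 1.39 Å at the product end of the path. Is this a proper saddle point of the shift? The calculation finds a single imaginary frequency of 566i cm-1, and along the path the bonds change in one stage.

Distances alone leave open how much bonding is present. A convention is needed here: bond orders are Wiberg bond orders in the IAO basis and charges are IAO charges, at B3LYP-D3(BJ)/def2-SVP. The calculation then gives C1-O7 with a bond order of 0.52 at the transition state and C5-C1 with a bond order of 0.34. Counted as progress, on average the two forming and breaking bonds stand at 60% of their change in bond order. What of the two bonds that are drawn as changing their order? The calculation gives C6-C5 with a bond order of 1.20 and C6-O7 with a bond order of 1.31. Where does the charge sit while C1 is in transit? The calculation gives C1 with a charge of 0.33 e and C5 with a charge of -0.29 e.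

How high is the climb? A word on the energies is due: unless something else is named, an energy here is an electronic energy at ωB97M-V/def2-TZVP on geometries from B3LYP-D3(BJ)/def2-SVP in the gas phase, and a barrier is counted from the minimum at the reactant end of the path. The calculation gives a barrier of 75.1 kcal/mol in electronic energy above the minimum at the reactant end of the path at ωB97M-V/def2-TZVP//B3LYP-D3(BJ)/def2-SVP in the gas phase. For the step as a whole it gives a reaction energy of 40.1 kcal/mol in electronic energy between the minima at the two ends of the path at ωB97M-V/def2-TZVP//B3LYP-D3(BJ)/def2-SVP in the gas phase.

Now each guess can be held against its number. On the look of the saddle point: the blind forecast that the transition state would be central holds: the transition state is central. On the bond to oxygen: the blind forecast of 1.95 Å for C1-O7 at the transition state came out 0.22 Å too long. On the bond to carbon: the forecast of 2.02 Å for C5-C1 came out 0.15 Å too short, which counts as a hit. On the height: the blind forecast of 48.0 kcal/mol for the barrier in electronic energy above the minimum at the reactant end of the path at ωB97M-V/def2-TZVP//B3LYP-D3(BJ)/def2-SVP in the gas phase came out 27.1 kcal/mol too low.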